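Look at what is drawn: `FC(F)(F)/[CH:9]=[CH:7]/[CH:4]=[CH2:6].c1coc(C[CH:2]=[O:3])c1>>FC(F)(F)[C@H:9]1[CH:7]=[CH:4][CH2:6][C@@H:2](Cc2ccco2)[O:3]1`. In the first molecule the trifluoromethyl group sits on C9, at one end of the chain C9, C7, C4, C6, and the other end, C6, is a methylene. In the aldehyde, C2 carries the furylmethyl group and is double-bonded to O3. The step drawn here, read from left to right, is a hetero-Diels-Alder reaction of a diene with a heterodienophile.

What has to change? Two bonds form, C6-C2 and C9-O3, so a six-membered ring closes with O3 in it. C6-C4, C7-C9 and C2-O3 each drop to a single bond, and C4-C7 rises to a double bond. The transition state is endo, and its reacting atoms form a ring of six atoms.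

How high should the barrier be? The forecaster reasoned that the trifluoromethyl group would make the chain a sluggish partner for a carbonyl. It reasoned that the aldehyde had no extra activating group and that no catalyst or acid would help. The forecaster thought that O3 would be a reluctant partner for C9. The forecaster concluded that each of these handicaps would raise the barrier. And where should the step end? The forecaster reasoned that two new sigma bonds and one alkene would pay for the strong carbon-oxygen pi bond and the two pi bonds of the chain by a margin smaller than in an all-carbon case.

Now to the calculation. What follows is electronic energy at ωB97M-V/def2-TZVP on geometries from B3LYP-D3(BJ)/def2-SVP in the gas phase, with each barrier counted from the separated molecules, wherever nothing else is named. The saddle point stands at a 24.5 kcal/mol barrier at ωB97M-V/def2-TZVP//B3LYP-D3(BJ)/def2-SVP in the gas phase, in electronic energy, above the separated molecules. As to the climb, the blind forecast of 29.0 kcal/mol for the barrier in electronic energy above the separated molecules at ωB97M-V/def2-TZVP//B3LYP-D3(BJ)/def2-SVP in the gas phase lies 4.5 kcal/mol over the calculated value.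

But from where do you count? The two partners also form a complex, and that gives you a second zero. How far apart do the two zeros lie? Counted from the complex of the two partners the barrier in electronic energy at B3LYP-D3(BJ)/def2-SVP in the gas phase is 5.6 kcal/mol higher than counted from the separated molecules. One caution: in a basis of this size each partner borrows the other's basis functions once the two are close, which lowers the complex and the transition state by a few kcal/mol against the separated molecules (basis-set superposition). Now return to the energies you began with. What do you find from the complex? The calculation has a 27.2 kcal/mol barrier at ωB97M-V/def2-TZVP//B3LYP-D3(BJ)/def2-SVP in the gas phase, in electronic energy, above the complex of the two partners.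

What happens if you keep the geometries and change the method? Keeping the structures of the saddle point and of the minima on both sides as B3LYP-D3(BJ)/def2-SVP gave them, the barrier in electronic energy above the separated molecules in the gas phase is 19.4 kcal/mol at B3LYP-D3(BJ)/def2-SVP, 23.6 kcal/mol at B3LYP-D3(BJ)/def2-TZVP, 24.6 kcal/mol at M06-2X/def2-TZVP and 24.5 kcal/mol at ωB97M-V/def2-TZVP. Read against the first of those values, going from B3LYP-D3(BJ)/def2-SVP to B3LYP-D3(BJ)/def2-TZVP//B3LYP-D3(BJ)/def2-SVP, in electronic energy in the gas phase, raises the barrier, counted from the separated molecules, by 4.2 kcal/mol. In the same way, going from B3LYP-D3(BJ)/def2-SVP to M06-2X/def2-TZVP//B3LYP-D3(BJ)/def2-SVP, in electronic energy in the gas phase, raises the barrier, counted from the separated molecules, by 5.2 kcal/mol.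

Where does the step lead? The path has a -21.4 kcal/mol reaction energy at B3LYP-D3(BJ)/def2-SVP in the gas phase, in electronic energy, between the minima at the two ends of the path. It also has a -24.4 kcal/mol reaction energy at ωB97M-V/def2-TZVP//B3LYP-D3(BJ)/def2-SVP in the gas phase, in electronic energy, between the minima at the two ends of the path. The two sides show a -30.0 kcal/mol reaction energy at ωB97M-V/def2-TZVP//B3LYP-D3(BJ)/def2-SVP in the gas phase, in electronic energy, between the separate, relaxed molecules of the two sides. The blind forecast of -17.0 kcal/mol for the reaction energy in electronic energy between the separate, relaxed molecules of the two sides at ωB97M-V/def2-TZVP//B3LYP-D3(BJ)/def2-SVP in the gas phase lies 13.0 kcal/mol over the calculated value.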